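`C[C:3](=[C:7]=[O:10])[CH2:5]O.O=[C:6]=[NH:8]`

Looking at the two structures, the forecaster thought of a group transfer of the ene type, done in a single concerted move. Six atoms would close a ring, with H5 passing from C5 to N8 and C7 reaching across to C6. The forecaster reasoned that C7 and C6 would both be electrophilic centres of their cumulene units. It argued that the new carbon-carbon bond could form only once H5 had begun to leave C5 and electron density had flowed through C3 into C7. The ketene fragment would then act as a nucleophile of the allyl-anion kind. The hydroxyl group on C5 was thought to weaken the C5-H5 bond and to support the growing enol. To the forecaster, N8 looked like a good proton acceptor. The hydrogen transfer was therefore expected to run ahead of the new carbon-carbon bond, with a short N8-H5 distance and a long C7-C6 distance at the saddle point. On cost, the forecaster judged that breaking C5-H5 and losing the cumulene conjugation in both molecules would take energy. It expected the gain from forming an amide and an enol to lower the saddle only in part. Nothing on the drawings was thought likely to pull the barrier down. The forecaster concluded that the transition state would sit in the middle of the path.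

Now to what the drawings fix and the calculation fills in. Partner A is `C[C:3](=[C:7]=[O:10])[CH2:5]O`, which bears H5, C3, C5, C7 and O10, and partner B is `[NH:8]=[C:6]=O`, which bears C6 and N8. Two bonds form, C7-C6 and N8-H5, and one breaks, C5-H5. Around the ring, C7-C3 drops to a single bond, C3-C5 rises to a double bond and C6-N8 drops to a single bond. The ring closes through H5, C5, C3, C7, C6 and N8, and O10 stands outside it. The methyl group on C3 and the hydroxyl group on C5 come along unchanged. In the product C7 keeps O10 as its carbonyl oxygen, and C6 carries its own oxygen and N8, which now bears the former H5. The path runs in one stage. Along the path C5-H5 and C7-C6 change together.

The simplest thing to read is where the atoms stand. The hydrogen leaves C5 from a C5-H5 distance of 1.11 Å at the reactant end of the path, and the saddle point has a C5-H5 distance of 1.29 Å at the transition state. The new carbon-carbon bond finishes with a C7-C6 distance of 1.56 Å at the product end of the path, and the saddle point has a C7-C6 distance of 2.00 Å at the transition state. The forecast of 2.25 Å for C7-C6 is 0.25 Å longer than the calculated value. On the nitrogen side the path finishes with an N8-H5 distance of 1.01 Å at the product end of the path and passes the saddle point with an N8-H5 distance of 1.42 Å at the transition state. The forecast of 1.30 Å for N8-H5 is 0.12 Å shorter than the calculated value.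

A second way to judge a saddle point is by bond orders, and here the charges are IAO charges and the bond orders are of Wiberg's kind, in the IAO basis, at B3LYP-D3(BJ)/def2-SVP. The three bonds that form or break stand at a C7-C6 bond order of 0.40 at the transition state, an N8-H5 bond order of 0.35 and a C5-H5 bond order of 0.52. Around the ring, the bonds that shift in order have a C7-C3 bond order of 1.28, a C3-C5 bond order of 1.22 and a C6-N8 bond order of 1.60. Out on the carbonyl group stands a C7-O10 bond order of 2.00. How far each bond has come between the two ends of the path is the next question. C7-C6 has made 44% of its change in bond order, N8-H5 has made 40% of its change in bond order and C5-H5 has made 44% of its change in bond order. The three forming and breaking bonds have made 43% of their change in bond order on average. The blind forecast that the transition state would be central holds: this is a central transition state.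

What remains is the price of reaching that point. For the energies, energies are given in electronic energy at ωB97M-V/def2-TZVP//B3LYP-D3(BJ)/def2-SVP in the gas phase, unless something else is named, and a barrier is counted from the complex of the two partners. Reshaping each molecule for the saddle point has its price, and the two prices can be set side by side. The electronic distortion energy of partner B at B3LYP-D3(BJ)/def2-SVP in the gas phase, 29.3 kcal/mol, is smaller than that of partner A, 39.7 kcal/mol. Against that stands an electronic interaction energy of -25.5 kcal/mol between the two distorted partners at the transition state at B3LYP-D3(BJ)/def2-SVP in the gas phase. The 39.7 kcal/mol of electronic energy to distort partner A, the 29.3 kcal/mol of electronic energy to distort partner B and the electronic interaction energy of -25.5 kcal/mol between them add up to the barrier of 43.5 kcal/mol in electronic energy above the separated molecules at B3LYP-D3(BJ)/def2-SVP in the gas phase. Over the whole step the calculation has a reaction energy of -28.0 kcal/mol in electronic energy between the minima at the two ends of the path at ωB97M-V/def2-TZVP//B3LYP-D3(BJ)/def2-SVP in the gas phase. For the climb to the saddle point, the figure is a 55.5 kcal/mol barrier in electronic energy above the complex of the two partners at ωB97M-V/def2-TZVP//B3LYP-D3(BJ)/def2-SVP in the gas phase. The blind forecast of 33.0 kcal/mol for the barrier in electronic energy above the complex of the two partners at ωB97M-V/def2-TZVP//B3LYP-D3(BJ)/def2-SVP in the gas phase lies 22.5 kcal/mol under the calculated value.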